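Question: which bonds change in this step, and where does its barrier stand among the steps of its class?

Bonds to be made and broken in `CN(O[CH:9](C)[OH:2])[CH:8]=[O:5]>>CN(O[C:9](C)=[O:2])[CH2:8][OH:5]`: C8-H9 and O5-H2 form, C9-H9 and O2-H2 break. In this step a carbon-hydrogen bond forms, a hydrogen-oxygen bond forms, a carbon-hydrogen bond breaks, a hydrogen-oxygen bond breaks, a carbon-oxygen single bond becomes a double bond and a carbon-oxygen double bond becomes a single bond; the steps of its class, steps that start from one molecule, taken from two public data sets and computed anew, all share this pattern of bonds between the same elements. Of a structure only the changing bonds, and which of them have an atom in common, decide on membership; 10 non-hydrogen atoms is the largest member's size.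

The reactant `C[CH:9]([OH:2])ON(C)[CH:8]=[O:5]` is an open chain built around one nitrogen atom, which bears a methyl group, the formyl carbon C8 and an oxygen atom. That oxygen is joined to C9. C9 bears a methyl group, the hydrogen H9 and the hydroxyl oxygen O2, whose hydrogen is H2. C8 bears its own hydrogen and the doubly bonded oxygen O5. Between C9 and C8 the chain runs through one oxygen atom and the nitrogen. Both hydrogens that change partners start at the C9 end of this chain and finish at the C8 end. C9-O2 rises to a double bond, and C8-O5 drops to a single bond. At the saddle point the reacting atoms form a ring of six: C9, H9, C8, O5, H2 and O2. In the product `C[C:9](=[O:2])ON(C)[CH2:8][OH:5]`, C9 is a carbonyl carbon that bears its methyl group and the oxygen on nitrogen, and C8 is a methylene carbon that bears the new hydroxyl group.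

The geometries come from B3LYP-D3(BJ)/def2-SVP; the barriers, electronic energies in the gas phase, count from the minimum at the reactant end of the path. At M06-2X/def2-TZVP this step's barrier is 56.3 kcal/mol, at ωB97M-V/def2-TZVP 54.5 kcal/mol: a move by -1.8 kcal/mol. In its class, 80 steps computed alike, the same change comes to -0.9 kcal/mol in the median and to between -1.5 kcal/mol and -0.3 kcal/mol in eight of ten: this step lies under the lower end of that span. With the median of the class added, the barrier at M06-2X/def2-TZVP met the one at ωB97M-V/def2-TZVP within 0.6 kcal/mol in eight of ten or more of the counted steps; the same sum and allowance serve for a next step computed alike. On this step itself the barrier at M06-2X/def2-TZVP lies 1.8 kcal/mol from the one at ωB97M-V/def2-TZVP; the median added brings it to 55.4 kcal/mol, 0.9 kcal/mol away: outside the allowance. This step belongs to the 80 steps counted.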